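We change one group. Here is `CN=C=Nc1ccc(Cl)cc1`, and beside it `CN=C=Nc1ccccn1`: the 4-chlorophenyl ring on one nitrogen gives way to a 2-pyridyl ring, and the methyl group on the other nitrogen stays as it is. Both molecules meet the same acid, `CC(=O)O`.

Let us write the step out for each member, `C[N:4]=[C:8]=Nc1ccc(Cl)cc1.C[C:1](=[O:3])[OH:2]>>C[NH:4]/[C:8](=N/c1ccc(Cl)cc1)[O:3][C:1](C)=[O:2]` and then `C[N:4]=[C:8]=Nc1ccccn1.C[C:1](=[O:3])[OH:2]>>C[NH:4]/[C:8](=N/c1ccccn1)[O:3][C:1](C)=[O:2]`. We read the labels together. H2 passes from O2 to N4, the nitrogen with the methyl group, and O3 bonds to the central carbon C8. So N4-H2 and C8-O3 form, and O2-H2 breaks. In the same step N4-C8 drops to a single bond, O3-C1 drops to a single bond and C1-O2 rises to a double bond.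

Where does our change sit? The ring hangs on the second nitrogen, which gains and loses no bond in the drawing and is joined to C8. The ring is therefore one atom removed from a reacting atom. Does a group at that remove touch the barrier, and in which direction? Does it reach C8-O3, the new bond nearest to it, or the passage of H2?

A word on our energies: energies are given in electronic energy at ωB97M-V/def2-TZVP//B3LYP-D3(BJ)/def2-SVP in the gas phase and a barrier is counted from the separated molecules, unless something else is named. In the calculation, going from the 4-chlorophenyl member to the 2-pyridyl member raises the barrier in electronic energy above the separated molecules at ωB97M-V/def2-TZVP//B3LYP-D3(BJ)/def2-SVP in the gas phase by 2.5 kcal/mol, from 8.9 kcal/mol to 11.4 kcal/mol.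

Now we look at each transition state in turn, and by bond order is meant the Wiberg bond order in the IAO basis, at B3LYP-D3(BJ)/def2-SVP. The ring's nitrogen is joined to C8. The bond to ask about now is C8-O3. How does it stand against the two bonds to H2? N4-H2 is further along than C8-O3 at the transition state of the 4-chlorophenyl member, and O2-H2 is further along than C8-O3 at the transition state of the 4-chlorophenyl member. At the transition state of the 2-pyridyl member, N4-H2 is further along than C8-O3, and O2-H2 is further along than C8-O3 at the transition state of the 2-pyridyl member.

Next we turn to H2 itself, on its way from O2 to N4. At the transition state of the 4-chlorophenyl member, O2-H2 and N4-H2 are about equally far along, and at the transition state of the 2-pyridyl member, O2-H2 and N4-H2 are about equally far along.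

What about the lengths of these three bonds, and how evenly they change? The two members are about the same in the N4-H2 distance, the C8-O3 distance, the O2-H2 distance, the mean share of their change in bond order that the three forming and breaking bonds have made and the synchronicity, all at the transition state. For the place of the saddle point on the path, the transition state is central in both members.

Where does the step end? We draw `C[NH:4]/[C:8](=N/c1ccc(Cl)cc1)[O:3][C:1](C)=[O:2]` and `C[NH:4]/[C:8](=N/c1ccccn1)[O:3][C:1](C)=[O:2]`, with O3 on C8 and the former H2 on N4. The reaction energy in electronic energy between the separate, relaxed molecules of the two sides at ωB97M-V/def2-TZVP//B3LYP-D3(BJ)/def2-SVP in the gas phase for the 4-chlorophenyl member, -19.2 kcal/mol, and that for the 2-pyridyl member, -19.7 kcal/mol, are about the same.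

One more pair of barriers goes on the board: the barrier in electronic energy above the separated molecules at B3LYP-D3(BJ)/def2-SVP in the gas phase for the 4-chlorophenyl member, 1.9 kcal/mol, is lower than that for the 2-pyridyl member, 4.4 kcal/mol.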